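`C/[CH:6]=[C:8](N)\[N:2]=[CH:9]\O`

Bonds to make and rework among C9, C6, C8 and N2: `C/[CH:6]=[C:8](N)\[N:2]=[CH:9]\O>>C[CH:6]1[C:8](N)=[N:2][CH:9]1O`. In this step, as in every member of its class, a carbon-carbon bond forms, a carbon-nitrogen single bond becomes a double bond, a carbon-carbon double bond becomes a single bond and a carbon-nitrogen double bond becomes a single bond; the members are steps that start from one molecule, all from a public data set and recomputed here. The class takes in which changing bonds share an atom and leaves out all else in a structure; in size the members go up to 10 non-hydrogen atoms.

The reactant is an open chain whose backbone runs C6, C8, N2, C9. C8-C6 is drawn as a double bond, C8-N2 as a single bond and C9-N2 as a double bond, so the two double bonds are joined through that one single bond. The chain ends are C6 and C9, unbonded in the reactant. C6 carries a methyl group and one hydrogen. C8 carries an amino group and no hydrogen. N2 has only its two chain neighbours. C9 carries a hydroxyl group and one hydrogen. C9-C6 forms and joins the two ends. C8-C6 drops to a single bond, C8-N2 rises to a double bond, and C9-N2 drops to a single bond. At the saddle point the reacting atoms form a ring of four atoms. The product is a four-membered ring whose one double bond lies between C8 and N2: C6 now bears the methyl group, a hydrogen and the new bond to C9, and C9 bears the hydroxyl group, a hydrogen and that same new bond.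

Barriers from the minimum at the reactant end of the path, in electronic energy, in the gas phase, on geometries optimised at B3LYP-D3(BJ)/def2-SVP. Between B3LYP-D3(BJ)/def2-SVP and ωB97M-V/def2-TZVP this step's barrier moves by -0.2 kcal/mol: from 32.4 kcal/mol to 32.2 kcal/mol. The 289 steps of its class computed alike show -0.8 kcal/mol in the median for that change, eight of ten between -3.4 kcal/mol and +0.7 kcal/mol: this step lies inside that span. Here the allowance outweighs the class's median move, -0.8 kcal/mol; for a next step computed alike expect the barrier at ωB97M-V/def2-TZVP within 2.6 kcal/mol of its barrier at B3LYP-D3(BJ)/def2-SVP plus the class's median: eight of ten or more of the counted steps lay inside. If nothing is added, this step's barrier at B3LYP-D3(BJ)/def2-SVP is 0.2 kcal/mol off the one at ωB97M-V/def2-TZVP; the sum with the median, 31.6 kcal/mol, is 0.6 kcal/mol off, within the allowance; here the barrier at B3LYP-D3(BJ)/def2-SVP taken as it is lies nearer than the sum. The 289 steps counted include this step.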